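Question: for the fragmentation `C[C:6](=O)/[C:1](C)=[CH:9]\[C:8](N)=O>>C[C:6](=O)[C:8](N)=O.C[C:1]#[CH:9]`, how high is the barrier, and how does that number differ among the levels applied to the same set of optimised structures?

Answer. Start with the reactant `C[C:6](=O)/[C:1](C)=[CH:9]\[C:8](N)=O` as drawn. C1 and C9 are joined by a double bond. C1 carries a methyl group and the acetyl carbon C6, which in turn bears a methyl group and a carbonyl oxygen. C9 carries one hydrogen and the amide carbon C8, which bears an amino group and its own carbonyl oxygen. The two carbonyl carbons therefore stand on neighbouring alkene carbons, on the same side of the double bond according to the drawn stereo marks.

The products are `C[C:6](=O)[C:8](N)=O` and `C[C:1]#[CH:9]`. Reading one side against the other gives the bond changes. C6-C1 breaks and C8-C9 breaks, which frees both carbonyl carbons from the alkene. C8-C6 forms, which links the acetyl and amide groups directly. What remains of the alkene is propyne, drawn with a triple bond between C1 and C9. At the saddle point the reacting atoms C1, C6, C8 and C9 form a ring of four atoms.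

Two questions are open. How high is the climb to this saddle point, and where does the product pair lie relative to the reactant? A convention comes before any energy: the level is B3LYP-D3(BJ)/def2-SVP in the gas phase and the energies are given in electronic energy, unless something else is named; a barrier is counted from the minimum at the reactant end of the path.

At the geometry's own level, the calculation gives a barrier in electronic energy above the minimum at the reactant end of the path at B3LYP-D3(BJ)/def2-SVP in the gas phase that comes to 97.0 kcal/mol. For the two ends of the path it finds a 33.8 kcal/mol reaction energy in electronic energy between the minima at the two ends of the path at B3LYP-D3(BJ)/def2-SVP in the gas phase.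

Next comes the level of the same name with the dispersion term left out, as a single point on these structures. The climb comes out as a barrier in electronic energy above the minimum at the reactant end of the path at B3LYP/def2-SVP//B3LYP-D3(BJ)/def2-SVP in the gas phase that comes to 97.6 kcal/mol. The energy balance there is a 32.3 kcal/mol reaction energy in electronic energy between the minima at the two ends of the path at B3LYP/def2-SVP//B3LYP-D3(BJ)/def2-SVP in the gas phase. As for the dispersion term itself, at B3LYP-D3(BJ)/def2-SVP, in electronic energy, the D3(BJ) dispersion term moves the barrier, counted from the minimum at the reactant end of the path, by 0.6 kcal/mol, which counts as about the same.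

The remaining level is again a single point on the same structures. Here the computed result is a barrier in electronic energy above the minimum at the reactant end of the path at M06-2X/def2-TZVP//B3LYP-D3(BJ)/def2-SVP in the gas phase that comes to 96.1 kcal/mol. Between the end points, the single points yield a 30.6 kcal/mol reaction energy in electronic energy between the minima at the two ends of the path at M06-2X/def2-TZVP//B3LYP-D3(BJ)/def2-SVP in the gas phase. For the barrier, set against B3LYP-D3(BJ)/def2-SVP, M06-2X/def2-TZVP//B3LYP-D3(BJ)/def2-SVP moves the barrier, counted from the minimum at the reactant end of the path, by 0.9 kcal/mol, which counts as about the same, both in electronic energy in the gas phase.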